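The bonds to be made and changed carry their atom labels in the reaction as drawn: `C=CC[N+:5](=[CH2:2])[O-:6].COC(=O)[CH:7]=[CH2:8]>>C=CC[N:5]1[CH2:2][CH2:8][C@H:7](C(=O)OC)[O:6]1`. The step drawn here, read from left to right, is a 1,3-dipolar cycloaddition of a nitrone to an alkene. Two new bonds have to be made, C2-C8 and O6-C7. No bond breaks as drawn: C2-N5 drops to a single bond, and C8-C7 drops to a single bond. The nitrone `C=CC[N+:5](=[CH2:2])[O-:6]` is a three-atom unit in which C2, a methylene end, is double-bonded to N5. N5 carries the formal positive charge and O6, singly bonded to it, the formal negative charge. The third substituent on N5 is an allyl group, joined through its methylene carbon; its terminal carbon-carbon double bond stands outside the labelled atoms and is drawn unchanged on both sides. The alkene `COC(=O)[CH:7]=[CH2:8]` is methyl acrylate. Its double bond joins C8, an unsubstituted methylene end, to C7, which bears one hydrogen and the methyl ester group, attached through the carbonyl carbon. The drawing fixes the pairing of the ends: the methylene carbon C2 of the nitrone meets the methylene end C8 of the alkene, and O6 meets the ester-bearing carbon C7. The product `C=CC[N:5]1[CH2:2][CH2:8][C@H:7](C(=O)OC)[O:6]1` holds a new five-membered ring of N5, C2, C8, C7 and O6, in which N5 and O6 stay neighbours. N5 is now neutral and bears the allyl group, and C7 bears O6, the ester group and one hydrogen as a stereocentre with the configuration drawn. Both barriers are electronic energies in the gas phase, counted from the complex of the two partners, on geometries from B3LYP-D3(BJ)/def2-SVP. From the separated molecules this step's barrier at B3LYP-D3(BJ)/def2-SVP reads -0.3 kcal/mol: the minus sign means that the saddle point lies below them; they first bind to a complex 10.3 kcal/mol below them, and from that complex the barriers here are counted. The depth of the complex is no sharp number here: in a double-zeta basis close partners borrow each other's basis functions, and that lowers both the complex and the transition state by a few kcal/mol against the separated molecules. +3.9 kcal/mol: by so much this step's barrier moves from B3LYP-D3(BJ)/def2-SVP, 10.0 kcal/mol, to ωB97M-V/def2-TZVP, 13.9 kcal/mol. In its class, 386 steps computed alike, the same change comes to +2.8 kcal/mol in the median and to between +1.4 kcal/mol and +4.1 kcal/mol in eight of ten: this step lies inside that span. In eight of ten or more of these steps the class's median, added to the barrier at B3LYP-D3(BJ)/def2-SVP, gave the barrier at ωB97M-V/def2-TZVP to within 1.4 kcal/mol: on a next step of the class computed alike allow for that much. On this step itself 10.0 kcal/mol with the median added gives 12.8 kcal/mol, 1.1 kcal/mol from the 13.9 kcal/mol at ωB97M-V/def2-TZVP: within that allowance; without the median added the miss is 3.9 kcal/mol; this step is one of the 386 steps counted.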